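`C[C:7]#[N+:3][O-:1].O=C1CC[CH:5]=[C:2]1Br`

What sits on the atoms that react? On one partner, `C[C:7]#[N+:3][O-:1]`, the chain runs O1, N3, C7, and C7 carries a methyl group. The other partner is a five-membered ring ketone, and C2 and C5 are the two ends of its double bond. C5 carries one hydrogen and is bonded to a methylene of the ring. C2 carries the group that varies, and it is also bonded to the ketone carbon.

Which bonds change in all four reactions? Two bonds form, C7-C2 and O1-C5, and C2-C5 drops to a single bond. The reacting atoms O1, N3, C7, C2 and C5 form a ring of five atoms at the transition state. In the product that ring stands beside the old one and shares C2-C5 with it, as the bromo case shows: `C[C:7]#[N+:3][O-:1].O=C1CC[CH:5]=[C:2]1Br>>C[C:7]1=[N:3][O:1][C@@H:5]2CCC(=O)[C@:2]12Br`. C2 is then bonded to four atoms: C7, C5, the ketone carbon and the first atom of the varied group. C5 is bonded to O1 and still bears its hydrogen. In the product C7-N3 is drawn as a double bond and N3-O1 as a single bond.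

What differs, and where does it sit? The difference lies in the group on C2, directly on a reacting atom and one bond from the ketone carbon. The four ring partners are the bromo member `O=C1CC[CH:5]=[C:2]1Br`, the methoxycarbonyl member `COC(=O)[C:2]1=[CH:5]CCC1=O`, the methyl member `C[C:2]1=[CH:5]CCC1=O` and the methoxy member `CO[C:2]1=[CH:5]CCC1=O`. Grouped by the atom bonded to C2, the methoxycarbonyl and methyl members have carbon there, the methoxy member has oxygen and the bromo member has bromine. In the methoxycarbonyl member C2 stands between two carbonyl carbons. The other three members have one carbonyl carbon beside C2.

From these drawings alone, how should the barriers run? The forecaster mistakenly pictured C7 as the nucleophilic end of the dipole and O1 as the electrophilic end; in a nitrile oxide the oxygen is the nucleophilic end and the carbon the electrophilic one. It reasoned that the forming C7-C2 bond would feel the group on C2 most directly. The forecaster expected that the barrier would depend on how far the group lowers the empty orbital of the enone, and that it would depend on how much the group obstructs C7. The forecaster expected that the methoxycarbonyl member would have the lowest barrier despite its size, because a second conjugating acceptor on C2 should pull electron density out of the double bond. It judged that the bromo member would come second, because bromine should withdraw inductively and should donate weakly through its lone pairs. It thought that the size of bromine would cost something at the forming bond. The forecaster reasoned that a methyl group would donate weakly and raise the empty orbital, so the barrier should go up again. It argued that the methoxy member would stand highest, because the oxygen lone pair should conjugate with the enone and should resist attack by the supposedly nucleophilic C7. It reasoned that this stabilisation of the reactant would have to be given up in the transition state.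

How high are the barriers? For the comparison, the level is ωB97M-V/def2-TZVP//B3LYP-D3(BJ)/def2-SVP in the gas phase and the energies are given in electronic energy, unless something else is named; a barrier is counted from the separated molecules. The blind forecast that the barriers would rise in the order the methoxycarbonyl member, the bromo member, the methyl member and the methoxy member holds: in rising order of the barrier in electronic energy above the separated molecules at ωB97M-V/def2-TZVP//B3LYP-D3(BJ)/def2-SVP in the gas phase: the methoxycarbonyl member, 6.4 kcal/mol; the bromo member, 9.9 kcal/mol; the methyl member, 11.6 kcal/mol; the methoxy member, 13.8 kcal/mol. The calculation spreads the four transition states over a range of 7.4 kcal/mol between the lowest and the highest value of the barrier in electronic energy above the separated molecules at ωB97M-V/def2-TZVP//B3LYP-D3(BJ)/def2-SVP in the gas phase in the series. Beside it stands a range of 7.2 kcal/mol between the lowest and the highest value of the barrier in electronic energy above the separated molecules at B3LYP-D3(BJ)/def2-SVP in the gas phase in the series.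

The saddle points come next, and for them bond orders are Wiberg bond orders in the IAO basis, at B3LYP-D3(BJ)/def2-SVP. How far have the two forming bonds come? The two forming bonds have made 32% of their change in bond order on average at the transition state of the bromo member, and the two forming bonds have made 31% of their change in bond order on average at the transition state of the methoxycarbonyl member. In the remaining two, the two forming bonds have made 30% of their change in bond order on average at the transition state of the methyl member, and the two forming bonds have made 33% of their change in bond order on average at the transition state of the methoxy member. The transition state is early in all four members. How evenly do the two forming bonds share the change? In rising order of the synchronicity at the transition state: the methoxycarbonyl member, 0.84; the bromo member, 0.93, and the methyl member, 0.96, and the methoxy member, 0.98, about the same. Bond by bond, at the transition state of the methyl member, O1-C5 and C7-C2 are about equally far along, and at the transition state of the bromo member, O1-C5 and C7-C2 are about equally far along.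

Now the reaction energies, from the two separate partners to the two fused rings of each product. In rising order of the reaction energy in electronic energy between the separate, relaxed molecules of the two sides at ωB97M-V/def2-TZVP//B3LYP-D3(BJ)/def2-SVP in the gas phase: the methoxycarbonyl member, -46.5 kcal/mol; the bromo member, -45.2 kcal/mol, and the methyl member, -44.7 kcal/mol, about the same; the methoxy member, -41.2 kcal/mol. Does the reaction energy go along with the barrier here? Among the four members, in every pair that differs in both, the lower barrier in electronic energy above the separated molecules at ωB97M-V/def2-TZVP//B3LYP-D3(BJ)/def2-SVP in the gas phase goes with the lower reaction energy between the separate, relaxed molecules of the two sides; in one further pair the barrier differs though the reaction energy does not.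

Next, the two forming distances at the saddle points. The optimised structures have C7-C2 at 2.21 Å and O1-C5 at 2.12 Å at the transition state of the bromo member, and C7-C2 at 2.25 Å and O1-C5 at 2.07 Å at the transition state of the methoxycarbonyl member. Beside them stand C7-C2 at 2.22 Å and O1-C5 at 2.16 Å at the transition state of the methyl member, and C7-C2 at 2.16 Å and O1-C5 at 2.14 Å at the transition state of the methoxy member. Does the C7-C2 distance go along with the barrier? Among the four members, in every pair that differs in both, the lower barrier in electronic energy above the separated molecules at ωB97M-V/def2-TZVP//B3LYP-D3(BJ)/def2-SVP in the gas phase goes with the longer C7-C2 distance at the transition state; in two further pairs the barrier differs though that distance does not. And the O1-C5 distance? Among the four members, in every pair that differs in both, the lower barrier in electronic energy above the separated molecules at ωB97M-V/def2-TZVP//B3LYP-D3(BJ)/def2-SVP in the gas phase goes with the shorter O1-C5 distance at the transition state; in two further pairs the barrier differs though that distance does not.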